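`CC[N+:1](=[CH2:4])[O-:5].FC(F)C[C:6]#[CH:9]`

What stays the same in both reactions? The alkyne `[CH:9]#[C:6]CC(F)F` stays, with its terminal carbon C9 and its inner carbon C6, and the chain C4, N1, O5 that meets it stays as well. The ethyl member is drawn as `CC[N+:1](=[CH2:4])[O-:5].FC(F)C[C:6]#[CH:9]>>CC[N:1]1[CH2:4][CH:9]=[C:6](CC(F)F)[O:5]1` and the phenyl member as `c1ccc([N+:1](=[CH2:4])[O-:5])cc1.FC(F)C[C:6]#[CH:9]>>FC(F)C[C:6]1=[CH:9][CH2:4][N:1](c2ccccc2)[O:5]1`. In each, two bonds form, C4-C9 and O5-C6. C4-N1 drops to a single bond, and the triple bond C9-C6 becomes a double bond. The product carries a five-membered ring in either case.

What differs is the group on N1, ethyl in one member and phenyl in the other. N1 is an atom of neither new bond. It is bonded to C4 and to O5, however, and each of those atoms gains a bond. The change stands on the atom next to both.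

What has to be known now? Does a group in that position touch the barrier at all, and by how much? Does it touch one new bond and spare the other? Does it reach the end of the step?

The barrier comes first, and an energy needs a stated footing. The setting, unless another is named: electronic energy, ωB97M-V/def2-TZVP//B3LYP-D3(BJ)/def2-SVP, the gas phase, with a barrier measured from the separated molecules. On the barrier itself, going from the ethyl member to the phenyl member lowers the barrier in electronic energy above the separated molecules at ωB97M-V/def2-TZVP//B3LYP-D3(BJ)/def2-SVP in the gas phase by 3.2 kcal/mol, from 11.1 kcal/mol to 7.9 kcal/mol.

An energy gap names no cause, and the structures at the saddle point have to be inspected. Each transition state holds a ring of five atoms, C4, N1, O5, C6 and C9. Where does each stand on the path, and how far has each new bond come? The terms need fixing: by bond order is meant the Wiberg bond order in the IAO basis, by charge the IAO charge, at B3LYP-D3(BJ)/def2-SVP. On the position along the path, the transition state is early in both members.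

The drawing singles out neither C4-C9 nor O5-C6 for questioning: N1 is bonded to C4 and to O5 alike. Both bonds have to be looked at, and the charges on their four atoms as well. The two members are about the same in the share of its change in bond order that C4-C9 has made, the share of its change in bond order that O5-C6 has made, the charge on C4, the charge on O5, the charge on C9 and the charge on C6, all at the transition state.

That leaves the other end of the path. The two products carry the group on N1 just as the reactants did, and what has to be known is how much energy separates each from its starting molecules. The reaction energy in electronic energy between the separate, relaxed molecules of the two sides at ωB97M-V/def2-TZVP//B3LYP-D3(BJ)/def2-SVP in the gas phase for the ethyl member, -53.3 kcal/mol, is higher than that for the phenyl member, -55.3 kcal/mol.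

A sceptic also asks how much of the barrier effect hangs on the level of theory. The barrier in electronic energy above the separated molecules at B3LYP-D3(BJ)/def2-SVP in the gas phase for the phenyl member, 2.4 kcal/mol, is lower than that for the ethyl member, 6.2 kcal/mol.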